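The forecaster could see the structures, the bonds that change, the level and the medium; it could see no number from the calculation. What the drawing offers is this: `C[S@:1](=[N:4]S(=O)(=O)c1ccco1)[C:9](C)(C)[CH3:7]>>C[S:1][NH:4]S(=O)(=O)c1ccco1.C[C:9](C)=[CH2:7]`. As drawn, from left to right, this step is a syn elimination of a sulfilimine over five centres, the nitrogen taking the beta hydrogen, giving an alkene and a sulfenamide. S1 carries a methyl group, N4 and the tertiary carbon C9. N4 carries a sulfonyl group, and that group ends in a furan ring. C9 carries C7 and two further methyl groups. The drawing fixes which bonds must change: H7-C7 breaks, H7-N4 forms and C9-S1 breaks. It leaves open how high the climb is and what the transition state looks like.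

The forecaster reasoned that a tertiary C9 would tolerate a partial positive charge. The forecaster thought the sulfonyl group would temper the basicity of N4 and slow the proton transfer somewhat. The forecaster assumed that the lone pair on N4 would still be available. From these points it inferred a figure for the barrier. The forecaster expected a stretched C9-S1 at the transition state. H7-N4 should be partly formed there, with H7 still shared between C7 and N4. The forecaster concluded that making and breaking should stand at like stages, and that the transition state would sit in the middle of the path.

Before any energy can be weighed, its terms have to be fixed: unless the sentence names something else, read every energy as free energy (low modes after Grimme, 1 M) at ωB97M-V/def2-TZVP on geometries from B3LYP-D3(BJ)/def2-SVP in the gas phase and every barrier as measured from the reactant at its lowest located minimum. Does the step pay at all? Between the two sides the calculation gives a -9.2 kcal/mol reaction energy between the separate, relaxed molecules of the two sides, in free energy (low modes after Grimme, 1 M) at ωB97M-V/def2-TZVP//B3LYP-D3(BJ)/def2-SVP in the gas phase. And what does it cost to get there? The climb comes to a barrier that comes to 29.0 kcal/mol above the reactant at its lowest located minimum, in free energy (low modes after Grimme, 1 M) at ωB97M-V/def2-TZVP//B3LYP-D3(BJ)/def2-SVP in the gas phase. The blind forecast of 26.0 kcal/mol for the barrier in free energy (low modes after Grimme, 1 M) above the reactant at its lowest located minimum at ωB97M-V/def2-TZVP//B3LYP-D3(BJ)/def2-SVP in the gas phase proved 3.0 kcal/mol too low.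

Is this one saddle point on one simple path? The optimised structure has a single imaginary frequency of 475i cm-1, and the path has a single stage. What moves in that mode? Of the stretching of the three forming and breaking bonds in the imaginary mode, H7-N4 makes up 63%. At the other extreme, of the stretching of the three forming and breaking bonds in the imaginary mode, C9-S1 makes up 6%.

How far does the carbon-sulfur bond stretch? The path gives C9-S1 measuring 1.88 Å at the reactant end of the path and then C9-S1 measuring 2.53 Å at the transition state. The forecast of 2.40 Å for C9-S1 proved 0.13 Å too short, which counts as a hit.

Where is the hydrogen on its way across? On the side it departs from, the path gives H7-C7 measuring 1.10 Å at the reactant end of the path and then H7-C7 measuring 1.24 Å at the transition state. On the side it arrives at, the computed marks are H7-N4 measuring 1.03 Å at the product end of the path and H7-N4 measuring 1.47 Å at the transition state. The forecast of 1.35 Å for H7-N4 proved 0.12 Å too short. The transfer is of one piece: along the path H7-C7 and H7-N4 change together. How do the reacting atoms lie at that point? The geometry has an angle H7-C7-C9-S1 of 10° at the transition state.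

Lengths are one measure, and a second is needed beside them: bond orders are Wiberg bond orders in the IAO basis and charges are IAO charges, at B3LYP-D3(BJ)/def2-SVP. What of the charges on sulfur and nitrogen? The path shows S1 with a charge of 0.84 e at the reactant end of the path and N4 with a charge of -0.98 e. Next stand S1 with a charge of 0.46 e at the transition state and N4 with a charge of -0.86 e.

What remains is the bonds themselves. The calculation has H7-N4 with a bond order of 0.30, H7-C7 with a bond order of 0.59 and C9-S1 with a bond order of 0.36. On the way to the alkene stands C7-C9 with a bond order of 1.29. Set against their two ends, these values give the progress of each bond. H7-N4 has made 35% of its change in bond order. Likewise, H7-C7 has made 39% of its change in bond order. For the carbon-sulfur bond, C9-S1 has made 58% of its change in bond order. C9-S1 is further along than H7-N4 at the transition state. For these two bonds, breaking thus runs ahead of making, against the forecast of like stages. On average the three forming and breaking bonds stand at 44% of their change in bond order at the transition state. As to where the saddle point stands on the path, the blind forecast that the transition state would be central holds: the transition state is central.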